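Look at what has to happen in `CC[N+:1](=[CH2:7])[O-:9].C1[CH:2]=[CH:6]1>>CC[N:1]1[CH2:7][C@@H:2]2C[C@@H:6]2[O:9]1`: C7-C2 forms, O9-C6 forms, C7-N1 drops to a single bond and C2-C6 drops to a single bond. Nothing leaves, and every atom of the two starting molecules ends up in the one product. On the left stands `[CH2:7]=[N+:1]([O-:9])CC`, a nitrone: N1 carries the ethyl group, a double bond to the methylene carbon C7 and the oxygen O9, and the drawing puts a plus charge on N1 and a minus charge on O9. The other reactant is `[CH:6]1=[CH:2]C1`, cyclopropene, a three-membered carbon ring whose double bond joins C2 and C6. Its third ring carbon is a methylene group that carries no label and takes no part in the bond changes.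

The nitrone offers two ends, C7 and O9, with N1 between them, and the ring double bond offers two ends, C2 and C6. Pair them as the labels say: C7 goes to C2, and O9 goes to C6. Those two links close a ring through N1. Do the bookkeeping atom by atom. C7 begins with two hydrogens and a double bond to N1, and it ends with the same two hydrogens, a single bond to N1 and a new bond to C2. O9 begins with one bond, to N1, and ends with two, to N1 and C6. C2 and C6 each keep their one hydrogen and their bond to the unlabelled ring carbon.

The product `CC[N:1]1[CH2:7][C@@H:2]2C[C@@H:6]2[O:9]1` has a five-membered ring of N1, C7, C2, C6 and O9, with the ethyl group still on N1. The three-membered ring stays in place, and C2-C6 is the edge shared by the two rings. The product is drawn with no charges at all. At the saddle point between these structures the reacting atoms form a ring of five atoms, and that saddle point is exo. The question now is how high that pass stands.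

No structure was relaxed in a solvent: each number there rests on single points at the gas-phase geometries and is set against the gas phase; energies are electronic, at B3LYP-D3(BJ)/def2-SVP, the barrier counted from the complex of the two partners; 0.5 kcal/mol or less counts as about the same. The calculation gives this step a barrier of 5.2 kcal/mol in the gas phase. Acetonitrile raises the barrier by 1.4 kcal/mol in the conductor-like model and raises it by 1.2 kcal/mol in SMD. Toluene raises the barrier by 0.8 kcal/mol in the conductor-like model and raises it by 0.7 kcal/mol in SMD. In the conductor-like model the barrier comes out 0.6 kcal/mol higher in acetonitrile than in toluene. Charges are IAO charges. The labelled atoms are N1, C7 and O9 of the nitrone and C2 and C6 of cyclopropene, and at them C7-C2 and O9-C6 form, and C7-N1 and C2-C6 each drop to a single bond. At the transition state the labelled atoms bear 0.16 e less charge, signs aside, than at the reactant end of the path. Take 100 steps computed alike whose labelled atoms bear over 0.10 e less charge, signs aside, at the transition state: acetonitrile in the conductor-like model lowers the barrier in 31 of them, leaves it about the same in 36 and raises it in 33; this step is among the 33 with the higher barrier; in SMD acetonitrile raises this step's barrier.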